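The forecaster could see the structures and the bonds that change, and it could see the level and the medium. It could see no number of the calculation: no length, no bond order, no energy. The drawing was its whole material: `FC(F)(F)[CH2:5]/[C:7](F)=[CH:1]\[CH:6]=[CH:4]/[CH:10]=[CH2:2]>>FC(F)(F)/[CH:5]=[C:7](F)/[CH:1]=[CH:6]\[CH:4]=[CH:10]/[CH3:2]`

What does the drawing say? In the reactant, C5 is a saturated carbon that carries the trifluoromethyl group, H5 and C7. C7 carries a fluorine and stands in a double bond to C1. From C1 the chain runs on through C6, C4 and C10 to the methylene end, C2, with double bonds at C7-C1, C6-C4 and C10-C2. In the product, the former H5 sits on C2, which is now a methyl carbon. The H5-C5 bond breaks and the H5-C2 bond forms. C5-C7, C1-C6 and C4-C10 each rise to a double bond, while C7-C1, C6-C4 and C10-C2 each drop to a single bond.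

The step drawn here, read from left to right, is a [1,7]-sigmatropic hydrogen shift.

What should the transition state look like, seen from the drawing alone? The forecaster pictured the chain curling into a helix that would bring C5 and C2 near each other. It reasoned that the hydrogen would sit roughly midway between those two carbons. The forecaster concluded that the cyclic array would keep the transition state central.

How should the two bonds to the hydrogen compare? The forecaster expected the breaking H5-C5 to be a little shorter than the forming H5-C2.

And how high should the barrier be? The forecaster reasoned that the helical curl and the cost of ordering the ring would raise the free energy barrier. It thought that the trifluoromethyl group and the fluorine would make the hydrogen somewhat easier to detach and would trim that barrier a little.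

What kind of path joins the two ends in the calculation? The path has a single stage.

How high is the climb along it? What follows is free energy (harmonic, 1 M) at ωB97M-V/def2-TZVP on geometries from B3LYP-D3(BJ)/def2-SVP in the gas phase wherever nothing else is named, with each barrier counted from the reactant at its lowest located minimum. Between the two sides of the step stands a reaction energy in free energy (harmonic, 1 M) between the separate, relaxed molecules of the two sides at ωB97M-V/def2-TZVP//B3LYP-D3(BJ)/def2-SVP in the gas phase that comes to 2.6 kcal/mol. The climb to the transition state comes out as a 29.3 kcal/mol barrier in free energy (harmonic, 1 M) above the reactant at its lowest located minimum at ωB97M-V/def2-TZVP//B3LYP-D3(BJ)/def2-SVP in the gas phase. The blind forecast of 24.5 kcal/mol for the barrier in free energy (harmonic, 1 M) above the reactant at its lowest located minimum at ωB97M-V/def2-TZVP//B3LYP-D3(BJ)/def2-SVP in the gas phase lies 4.8 kcal/mol under the calculated value.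

Where does H5 stand at the saddle point? The calculation starts from H5-C5 at 1.10 Å at the reactant end of the path. The optimised structure of the saddle point has H5-C5 at 1.39 Å at the transition state. The forecast of 1.40 Å for H5-C5 is 0.01 Å longer than the calculated value and counts as a hit.

What of the bond on the arrival side? The path ends with H5-C2 at 1.11 Å at the product end of the path. The same saddle point holds H5-C2 at 1.36 Å at the transition state. The forecast of 1.45 Å for H5-C2 is 0.09 Å longer than the calculated value and counts as a hit.

What, then, is the character of the transition state? Bond orders are Wiberg bond orders in the IAO basis and charges are IAO charges, at B3LYP-D3(BJ)/def2-SVP. The migrating hydrogen is bound at this point by H5-C5 with a bond order of 0.43 at the transition state and H5-C2 with a bond order of 0.46. Next to C5, the chain of the saddle point carries C5-C7 with a bond order of 1.29, C7-C1 with a bond order of 1.41 and C1-C6 with a bond order of 1.41. Toward C2, the same structure carries C6-C4 with a bond order of 1.42, C4-C10 with a bond order of 1.44 and C10-C2 with a bond order of 1.37. H5-C5 has made 53% of its change in bond order, and H5-C2 has made 49% of its change in bond order. The two forming and breaking bonds have made 51% of their change in bond order on average. The blind forecast that the transition state would be central holds: this is a central transition state.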